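In `COC(=O)[C:1]1=[C:3](Oc2ccccc2)[CH2:9][C:2](=O)[O:6][CH2:8]1>>COC(=O)[C:1]([C:3](Oc1ccccc1)=[CH2:9])=[CH2:8].O=[C:2]=[O:6]`, which bonds have to be broken and remade, and how far along its path does the saddle point lie?

Start with the bonds that go, by their labels: C9-C2 breaks and C8-O6 breaks.

The step drawn here, read from left to right, is a retro-hetero-Diels-Alder loss of carbon dioxide from a 3,6-dihydro-2-pyranone to a diene.

Now let us read the reactant slowly, atom by atom. Its ring has six atoms. Walk round it from C1: C1 is double-bonded to C3, C3 is joined to the methylene carbon C9, C9 to the carbonyl carbon C2, C2 to the ring oxygen O6, O6 to the methylene carbon C8, and C8 back to C1.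

Cut C9-C2 and C8-O6 and you free the two-atom stretch of C2 and O6 from the ring. C2 takes its carbonyl oxygen along, so this fragment leaves as the carbon dioxide `O=[C:2]=[O:6]`, in which O6-C2 rises to a double bond.

The other four ring atoms, C9, C3, C1 and C8, stay joined as a chain, and that chain is the diene `[CH2:9]=[C:3](Oc1ccccc1)[C:1](=[CH2:8])C(=O)OC`. Along it, C9-C3 rises to a double bond, C1-C8 rises to a double bond, and C3-C1 drops to a single bond.

What sits on these atoms? C1 carries the methyl ester group, joined through the ester's carbonyl carbon, and keeps it in the diene. C3 carries a phenoxy group, joined through its oxygen, and keeps that as well. So the ester and the phenoxy group stand on neighbouring atoms of the chain, C1 and C3, which are its two inner carbons. C9 and C8 each bear two hydrogens, and they become the two methylene ends of the diene. C9 stands next to the phenoxy-bearing C3, and C8 next to the ester-bearing C1. Every heavy atom of the reactant reappears in one of the two products.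

Counted from the minimum at the reactant end of the path, the energies are electronic, at B3LYP-D3(BJ)/def2-SVP in the gas phase; how far a bond has come is measured by the share made of its change in Wiberg bond order from end to end of the path.

37.0 kcal/mol is the barrier, +0.5 kcal/mol the reaction energy.

The saddle point in numbers: C9-C2 1.78 Å (bond order 0.61) and C8-O6 2.20 Å (bond order 0.26).

At the saddle point the two breaking bonds have come 54% of their way on the mean; its class, 409 steps computed alike, has a median of 53%, with eight of ten from 50% to 56%: this step lies inside that span.

Cut in two at their median reaction energy, -0.4 kcal/mol, these steps stand so: the half with the lower reaction energies has its saddle points at a median of 53%, the other half at 54%: within a point of each other: in this class the two halves do not part; this step is of the half with the higher reaction energies.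

Its class beside two others computed alike, in the order of their median reaction energies; each gives that median and the median of how far the bonds have come at the saddle points: 145 steps of the kind a 1,3-dipolar cycloaddition of an azide to an alkyne: -66.6 kcal/mol, 22%; 68 steps of the kind a [2+2] cycloaddition of two ketenes to a cyclobutane-1,3-dione: -27.8 kcal/mol, 39%; this step's own class, 409 steps: -0.4 kcal/mol, 53%.

Over the steps of this step's class the bond in C9-C2's place is the further along at the saddle point in 0 of every 100, the one in C8-O6's place in 100; in 0 the two are level or no call can be made; in this step C8-O6 is the further along.

Eight of ten or more of the steps of this step's class keep within 3 points of its median; allow for as much on a next step of the class.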